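How does this boron compound add across the alkyne, and how high is the barrier to it?

Start with the drawing: `CC(C)(c1cccc(Cl)c1)[C:8]#[CH:6].C[B:3](Cl)[Cl:7]>>CC(C)(c1cccc(Cl)c1)/[C:8](=[CH:6]/[B:3](C)Cl)[Cl:7]`. C6 is the end carbon of the triple bond and carries a hydrogen. C8 carries a carbon with two methyl groups and a chlorophenyl ring. B3 carries a methyl group and two chlorines, and Cl7 is one of those chlorines. Partner A is `[CH:6]#[C:8]C(C)(C)c1cccc(Cl)c1`, which bears C6 and C8, and partner B is `C[B:3](Cl)[Cl:7]`, which bears B3 and Cl7. The step drawn here, read from left to right, is a haloboration of an alkyne, boron and the halogen adding to one side over four centres.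

Reading across the arrow, C6-B3 forms, C8-Cl7 forms and B3-Cl7 breaks. C6-C8 is drawn triple on the left and double on the right. Does boron reach C6 before the chlorine reaches C8? Does the chlorine leave boron early in the step? Which partner gives electrons?

Look at the saddle point on the path: it shows lengths of 1.68 Å for C6-B3 and 2.52 Å for C8-Cl7 and 1.97 Å for B3-Cl7 at the transition state. The path starts with B3-Cl7 measuring 1.77 Å at the reactant end of the path, and it ends with C6-B3 measuring 1.55 Å at the product end of the path and C8-Cl7 measuring 1.76 Å.

How far has each bond come? Charges are IAO charges and bond orders are Wiberg bond orders in the IAO basis, at B3LYP-D3(BJ)/def2-SVP. The bond order of C6-B3 at the transition state, 0.69, is larger than that of C8-Cl7, 0.19. The alkyne carbons show a C6-C8 bond order of 2.15 at the transition state. C6-B3 has covered 65% of the way to its product bond order. For the other two, C8-Cl7 has covered 19% of the way to its product bond order, and B3-Cl7 has covered 36% of the way to its product bond order. At the transition state, C8-Cl7 is less advanced than C6-B3, and at the transition state, B3-Cl7 is less advanced than C6-B3. On average the three forming and breaking bonds stand at 40% of their change in bond order at the transition state, and the transition state is central.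

Now the electrons. Partner A has given up 0.36 e of charge at the transition state, and partner B has taken up 0.36 e of charge at the transition state. Among the frontier orbitals, the gap from the HOMO of partner A to the LUMO of partner B at B3LYP-D3(BJ)/def2-SVP, 5.6 eV, is smaller than the gap from the HOMO of partner B to the LUMO of partner A at B3LYP-D3(BJ)/def2-SVP, 7.9 eV.

What does it cost to bend each partner into this shape? For the energies from here on, the setting, unless another is named: electronic energy, ωB97M-V/def2-TZVP//B3LYP-D3(BJ)/def2-SVP, the gas phase, with a barrier measured from the complex of the two partners. The electronic distortion energy of partner A at B3LYP-D3(BJ)/def2-SVP in the gas phase, 17.5 kcal/mol, is smaller than that of partner B, 28.3 kcal/mol. Between the two bent partners stands an electronic interaction energy of -37.8 kcal/mol between the two distorted partners at the transition state at B3LYP-D3(BJ)/def2-SVP in the gas phase.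

How high is the barrier, then? The calculation gives a barrier of 18.4 kcal/mol at ωB97M-V/def2-TZVP//B3LYP-D3(BJ)/def2-SVP in the gas phase, in electronic energy, above the complex of the two partners. And where does the step end? It ends with a -11.5 kcal/mol reaction energy at ωB97M-V/def2-TZVP//B3LYP-D3(BJ)/def2-SVP in the gas phase, in electronic energy, between the minima at the two ends of the path.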